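`CC[S:9]CC(=O)OC.FC(F)(F)[C:7](=[O:8])[O:4][OH:3]`

Look at the drawing first. S9 sits between an ethyl group and a methylene group, and that methylene carries the methyl ester group. On the other partner, C7 carries the trifluoromethyl group, is double-bonded to O8 and single-bonded to O4. O4 is joined to O3, and O3 holds H3.

Reaction as drawn: `CC[S:9]CC(=O)OC.FC(F)(F)[C:7](=[O:8])[O:4][OH:3]>>CC[S@:9](CC(=O)OC)=[O:3].FC(F)(F)[C:7]([OH:8])=[O:4]`.

The step drawn here, read from left to right, is an oxidation of a sulfide or thiophene at sulfur by a peracid.

The barrier is computed for the neutral sulfide and the neutral peracid in the gas phase, so it gives no rate, and this step alone does not show how a sulfide compares with its sulfoxide.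

Now count the bonds on the drawing. S9-O3 and H3-O8 form. O3-H3 and O3-O4 break. C7-O8 drops to a single bond and O4-C7 rises to a double bond. So O3 moves over to S9, and H3 ends up on O8.

From these structures one would expect a single cyclic arrangement that couples the attack of S9 on O3, the cleavage of O3-O4 and the relay of H3 to O8. The forecaster concluded that the step should run in one stage with no intermediate. The forecaster reasoned that the trifluoromethyl group should make O3 more electrophilic and lower the barrier. It thought that the ester group should slightly reduce the nucleophilicity of S9. The forecaster reasoned from these two effects to a figure for the barrier. The forecaster thought that O3-O4 would be the weakest link and should change before S9-O3. The forecaster expected an exothermic step with an early transition state.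

Now the calculation. Unless something else is named, an energy here is an electronic energy at B3LYP-D3(BJ)/def2-SVP in the gas phase and a barrier is counted from the complex of the two partners. By bond order is meant the Wiberg bond order in the IAO basis, by charge the IAO charge.

Where does the transition state lie? 20% of the stretch of the path in which the bonds change lies before the transition state.

How high is the climb? The calculation offers a barrier that comes to 15.5 kcal/mol above the complex of the two partners, in electronic energy at ωB97M-V/def2-TZVP//B3LYP-D3(BJ)/def2-SVP in the gas phase. Next to it stands a barrier that comes to 8.7 kcal/mol above the complex of the two partners, in electronic energy at B3LYP-D3(BJ)/def2-SVP in the gas phase. The blind forecast of 14.0 kcal/mol for the barrier in electronic energy above the complex of the two partners at B3LYP-D3(BJ)/def2-SVP in the gas phase turned out 5.3 kcal/mol too high.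

For the position of the saddle, the blind forecast that the transition state would be early holds: judged by how far the bond changes have come at the transition state, 17% on average (under 40% early, over 60% late), the transition state is early; the per cent of the stretch says where it lies on the way, which is another measure. The blind forecast that the path would run in one stage holds: the path runs in one stage.

Now look at O3, the atom shared by S9-O3, O3-O4 and O3-H3. 24% of the way along the stretch of the path in which the bonds change, the electronic energy at B3LYP-D3(BJ)/def2-SVP in the gas phase lies 8.6 kcal/mol above the complex of the two partners; S9-O3 measures 2.25 Å (bond order 0.40), H3-O8 measures 1.85 Å (0.08), O3-H3 measures 0.99 Å (0.77), O3-O4 measures 1.77 Å (0.55).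

Do the bonds change together or one after the other? Along the path S9-O3 changes before O3-H3, and along the path O3-O4 changes before H3-O8. For the two bonds at H3, along the path H3-O8 and O3-H3 change together. The blind forecast that O3-O4 would change before S9-O3 along the path stays open: the calculation does not settle it.

Back to H3-O8 and O3-H3. 100% of the way along the stretch of the path in which the bonds change, the electronic energy at B3LYP-D3(BJ)/def2-SVP in the gas phase lies 24.6 kcal/mol below the complex of the two partners; S9-O3 measures 1.58 Å (bond order 1.08), H3-O8 measures 1.13 Å (0.59), O3-H3 measures 1.47 Å (0.25), O3-O4 measures 2.42 Å (0.01).

The path goes on beyond the point at 100% of that stretch: the energy there is still 22.1 kcal/mol above the minimum at the product end of the path. The calculation finds a reaction energy of -46.7 kcal/mol between the minima at the two ends of the path, in electronic energy at B3LYP-D3(BJ)/def2-SVP in the gas phase. A basis as small as def2-SVP describes oxidised sulfur poorly. With the geometries unchanged, a better level, ωB97M-V/def2-TZVP, gives this step a reaction energy of -55.9 kcal/mol.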